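How close can somebody get to the barrier and the transition state of this step from the structures alone?

Let us start with what the forecaster could see, and what it could not. It had the drawing of the reaction, the bonds that change, the level of theory and the medium, and it had no number from the calculation at all. Here is the drawing: `c1coc([C:5]([O:8][CH2:7][CH:3]=[CH2:6])=[S:1])n1>>c1coc([C:5](=[O:8])[S:1][CH2:6][CH:3]=[CH2:7])n1`.

Read it atom by atom with me. In the reactant, C5 carries a double bond to S1, a single bond to O8 and a five-membered ring that holds one oxygen and one nitrogen. From O8 an allyl chain runs through C7 and C3 to C6, with the double bond between C3 and C6. In the product, S1 is bonded to C6, and C5 is doubly bonded to O8.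

As drawn, from left to right, this step is a concerted [3,3] rearrangement of an O-allylic thiono compound to the S-allylic thiolo compound.

So S1-C6 forms and O8-C7 breaks. C5-O8 rises to a double bond and S1-C5 drops to a single bond. C7-C3 rises to a double bond and C3-C6 drops to a single bond.

Now follow the forecaster's thinking. The forecaster reasoned that a weak carbon-sulfur double bond and a carbon-oxygen single bond would be traded for a strong carbon-oxygen double bond and a carbon-sulfur single bond. It concluded that the step would be clearly exothermic. From that the forecaster expected an early transition state. The forecaster pictured a large and polarizable sulfur reaching C6 across a long contact. It expected the breaking O8-C7 bond to be only moderately stretched. For the height, it assumed that rearrangements of this kind would need only modest heating. It also expected the cyclic transition state to pay an entropic cost for lost rotational freedom. The forecaster concluded with one figure for the free energy barrier.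

Now to the calculation, where the level is ωB97M-V/def2-TZVP//B3LYP-D3(BJ)/def2-SVP in the gas phase and the energies are given in free energy (low modes after Grimme, 1 M), unless something else is named; a barrier is counted from the reactant at its lowest located minimum. At the saddle point the reacting atoms S1, C5, O8, C7, C3 and C6 form a ring of six atoms, in the chair form. In the calculation, the path has a single stage. The whole step comes to a -13.5 kcal/mol reaction energy in free energy (low modes after Grimme, 1 M) between the separate, relaxed molecules of the two sides at ωB97M-V/def2-TZVP//B3LYP-D3(BJ)/def2-SVP in the gas phase.

How high is the climb on the way there? The barrier in free energy (low modes after Grimme, 1 M) above the reactant at its lowest located minimum in the gas phase, always with the saddle point and the minima on both sides as optimised at B3LYP-D3(BJ)/def2-SVP, comes to 27.2 kcal/mol at B3LYP-D3(BJ)/def2-SVP, 25.1 kcal/mol at B3LYP-D3(BJ)/6-31G(d), 30.6 kcal/mol at M06-2X/6-311+G(d,p), 31.3 kcal/mol at ωB97X-D/def2-TZVP and 30.7 kcal/mol at ωB97M-V/def2-TZVP. The blind forecast of 27.0 kcal/mol for the barrier in free energy (low modes after Grimme, 1 M) above the reactant at its lowest located minimum at ωB97M-V/def2-TZVP//B3LYP-D3(BJ)/def2-SVP in the gas phase was 3.7 kcal/mol too low.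

Next, the geometry, one bond at a time. The new bond to sulfur ends as S1-C6 at 1.85 Å at the product end of the path. The saddle point itself has S1-C6 at 2.59 Å at the transition state. The forecast of 2.60 Å for S1-C6 was 0.01 Å too long, which counts as a hit.

Turn to the bond that breaks, which begins as O8-C7 at 1.45 Å at the reactant end of the path. The optimised structure of the saddle point has O8-C7 at 1.93 Å at the transition state. The forecast of 2.05 Å for O8-C7 was 0.12 Å too long, which counts as a hit.

Lengths are one measure, and bond orders are another. Bond orders are Wiberg bond orders in the IAO basis and charges are IAO charges, at B3LYP-D3(BJ)/def2-SVP. The two bonds in question carry a bond order of 0.31 for S1-C6 at the transition state and a bond order of 0.40 for O8-C7. Around C5 the saddle point shows a bond order of 1.43 for C5-O8 and a bond order of 1.39 for S1-C5. Along the allyl chain it shows a bond order of 1.37 for C7-C3 and a bond order of 1.57 for C3-C6.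

The charges can be read in pairs, atom by atom. The oxygen appears as O8 with a charge of -0.29 e at the reactant end of the path, then as O8 with a charge of -0.37 e at the transition state. The allyl end that meets sulfur appears as C6 with a charge of -0.27 e at the reactant end of the path, then as C6 with a charge of -0.20 e at the transition state.

How far have the forming and breaking bonds come? S1-C6 has covered 32% of the way to its product bond order. O8-C7 has covered 55% of the way to its product bond order. O8-C7 is further along than S1-C6 at the transition state.

That leaves the place of the saddle point on the path. The two forming and breaking bonds have made 43% of their change in bond order on average at the transition state. The blind forecast that the transition state would be early does not hold: the saddle point is central.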